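On seeing `C=[C:8]([C:7](C)=O)/[C:1](C)=[CH:9]\N` beside `C=[C:8]=[C:1](C)[CH:9](N)[C:7](C)=O`, the forecaster thought of an acetyl group wandering along a carbon chain. The drawn structures say this much: C7, the carbonyl carbon of the acetyl group, is bonded to C8 in the reactant and to C9 in the product. C7-C8 breaks and C7-C9 forms. C8 ends as the middle carbon of an allene, and C9, which bears the amino group, ends as a saturated carbon.

What would the saddle point look like? The forecaster reasoned that C7, C8, C1 and C9 would all take part at once in a closed arrangement of four atoms. It expected the migrating carbon to hang between its old and its new partner, with both partial bonds stretched to like lengths. The forecaster judged that the product gives up the conjugation of the reactant, so the saddle point should not come early. Its guess for the position of the transition state was central.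

How costly would the shift be? The forecaster argued that such a closed acyl migration should be expensive. It also reasoned that the amino group on C9 and the carbonyl oxygen on C7 would stabilise a charge-separated picture of the migrating fragment. The barrier should therefore lie below that of an unassisted shift, in the forecaster's view.

Now the calculation, beginning with geometry. The reacting atoms form a ring of four atoms at the transition state, and the structure has a single imaginary frequency of 521i cm-1. The bond to be broken starts from a C7-C8 distance of 1.51 Å at the reactant end of the path. The optimised saddle point shows a C7-C8 distance of 2.15 Å at the transition state. On this length, the forecast of 2.08 Å for C7-C8 came out 0.07 Å too short, which counts as a hit.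

Where is the new bond at that point? For the other contact of C7 the same structure has a C7-C9 distance of 2.19 Å. The forecast of 2.10 Å for C7-C9 came out 0.09 Å too short, which counts as a hit. The path then ends with a C7-C9 distance of 1.54 Å at the product end of the path.

How far have the two bonds come? A convention is needed here: by bond order is meant the Wiberg bond order in the IAO basis, by charge the IAO charge, at B3LYP-D3(BJ)/def2-SVP. The saddle point carries a bond order of 0.31 for C7-C8 at the transition state and a bond order of 0.30 for C7-C9. In terms of progress, C7-C8 stands at 71% of its change in bond order, while C7-C9 stands at 31% of its change in bond order. In the calculation, the two forming and breaking bonds have made 51% of their change in bond order on average. As to where the saddle point lies on the path, the blind forecast that the transition state would be central holds: the saddle point is central.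

The two bonds of the carbon chain between C8 and C9 can be read in the same way: the saddle point has a bond order of 1.25 for C8-C1 at the transition state and a bond order of 1.21 for C1-C9.

What remains is the height of the climb. For what comes next, energies are given in electronic energy at ωB97M-V/def2-TZVP//B3LYP-D3(BJ)/def2-SVP in the gas phase, unless something else is named, and a barrier is counted from the minimum at the reactant end of the path. Between its two ends the step has a reaction energy of 15.1 kcal/mol in electronic energy between the minima at the two ends of the path at ωB97M-V/def2-TZVP//B3LYP-D3(BJ)/def2-SVP in the gas phase. The shift of the acetyl group meets a 78.3 kcal/mol barrier in electronic energy above the minimum at the reactant end of the path at ωB97M-V/def2-TZVP//B3LYP-D3(BJ)/def2-SVP in the gas phase. Concerning that height, the blind forecast of 37.0 kcal/mol for the barrier in electronic energy above the minimum at the reactant end of the path at ωB97M-V/def2-TZVP//B3LYP-D3(BJ)/def2-SVP in the gas phase came out 41.3 kcal/mol too low.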